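`O=[S:8]1(=O)[CH2:4][CH:2]=[CH:7][C@H:3]1c1ccccc1Cl>>O=[S:8]=O.Clc1ccccc1/[CH:3]=[CH:7]\[CH:2]=[CH2:4]`

`O=[S:8]1(=O)[CH2:4][CH:2]=[CH:7][C@@H:3]1c1cccc(F)c1>>O=[S:8]=O.Fc1cccc(/[CH:3]=[CH:7]\[CH:2]=[CH2:4])c1`

Read from left to right, both reactions drawn here are of one class: each is a cheletropic loss of sulfur dioxide from a 3-sulfolene to a diene.

The 2-chlorophenyl member and the 3-fluorophenyl member start from one skeleton: a five-membered ring of four carbon atoms and one sulfur atom, with two oxygen atoms doubly bonded to the sulfur and one carbon-carbon double bond in the ring. Around this ring, S8 is joined to the methylene carbon C4 and to the methine carbon C3; C4 is joined to C2, C2 to C7 by the double bond, and C7 to C3. In both members, C4-S8 breaks and C3-S8 breaks, which frees the sulfur with its two oxygen atoms. C2-C7 drops to a single bond, and C4-C2 and C7-C3 each rise to a double bond. The one group that differs is the aryl ring on C3, an atom that loses a bond. The 2-chlorophenyl member carries chlorine ortho to the ring's bond to C3; the 3-fluorophenyl member carries fluorine meta to that bond. The products of each reaction are sulfur dioxide and a diene, the open chain C4-C2-C7-C3 with the aryl ring on C3, drawn cis to C2 across C3-C7.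

Either member's barrier starts from the reactant at its lowest located minimum; each structure is the one optimised at B3LYP-D3(BJ)/def2-SVP, whatever the level of its energy; every barrier below is an electronic energy in the gas phase; no lower barrier is named where the two lie within 1.0 kcal/mol. The barriers at B3LYP/def2-SVP are 18.7 kcal/mol for the 2-chlorophenyl member and 19.9 kcal/mol for the 3-fluorophenyl member: the 2-chlorophenyl member has the lower one, by 1.2 kcal/mol. At B3LYP-D3(BJ)/def2-SVP the barrier is 18.1 kcal/mol for the 2-chlorophenyl member and 19.2 kcal/mol for the 3-fluorophenyl member: the 2-chlorophenyl member has the lower one, by 1.1 kcal/mol. Going from B3LYP/def2-SVP to B3LYP-D3(BJ)/def2-SVP, the barrier of the 2-chlorophenyl member moves by -0.6 kcal/mol, that of the 3-fluorophenyl member by -0.7 kcal/mol; with its sign, as the 3-fluorophenyl member's barrier less the 2-chlorophenyl member's, the gap reads +1.2 kcal/mol and then +1.1 kcal/mol: a move of 0.1 kcal/mol. Across 397 counted pairs of 293 reactions in this class, a gap moves by 0.5 kcal/mol in the median where a barrier moves by 0.7 kcal/mol (sizes alone), and by 1.1 kcal/mol or less in eight pairs of ten; of the 246 pairs whose gap is called at B3LYP/def2-SVP, the order is kept at B3LYP-D3(BJ)/def2-SVP by 192, turned round by none and too close to call for 54; this pair is among those counted. With a further pair of the class in view, the gap at B3LYP/def2-SVP stands for the gap at B3LYP-D3(BJ)/def2-SVP, give or take 1.1 kcal/mol in eight cases of ten; a barrier by itself moves by 0.7 kcal/mol in the median, more than a gap (0.5 kcal/mol) but less than twice as far; these numbers leave aside how near either level comes to the truth. Here the gap moves by 0.1 kcal/mol and so lies within the 1.1 kcal/mol that eight of ten keep; the order of the two holds, with the 2-chlorophenyl member the lower at B3LYP/def2-SVP as at B3LYP-D3(BJ)/def2-SVP.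

How often such an estimate holds was counted on some computed cases of the class; for further cases it may hold less often.

Outside that comparison, on the same geometries, the more reliable ωB97M-V/def2-TZVP gives barriers of 33.3 kcal/mol for the 2-chlorophenyl member and 34.7 kcal/mol for the 3-fluorophenyl member.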